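`C[C:6](O)=[O:8].C/[CH:4]=[CH:2]/O`

At the saddle point of this step, the reacting atoms form a ring of four: C6, O8, C2 and C4. I read the partners off the drawing. The acid `C[C:6](=[O:8])O` brings its carbonyl group, with C6 as the carbon and O8 as the doubly bonded oxygen. The enol `C/[CH:4]=[CH:2]/O` brings its carbon-carbon double bond, where C2 bears the hydroxyl group and C4 bears the methyl group. The new bond C6-C4 forms, and the new bond O8-C2 forms. C2-C4 drops to a single bond, and C6-O8 drops to a single bond. The product `C[C@@H:4]1[C@@H:2](O)[O:8][C@@:6]1(C)O` keeps a hydroxyl group on C6 and another on C2.

As someone planning a reaction, I have two questions. How high does the calculation place this saddle point? And how far does that number differ from one level of theory to another?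

The saddle point and the minima on both sides were optimised at B3LYP-D3(BJ)/def2-SVP, and every other level is a single point on those geometries. What follows is electronic energy at B3LYP-D3(BJ)/def2-SVP in the gas phase wherever nothing else is named, with each barrier counted from the separated molecules. On those terms, the calculation gives a barrier of 48.7 kcal/mol in electronic energy above the separated molecules at B3LYP-D3(BJ)/def2-SVP in the gas phase.

Now for the single points on the same structures. The first of them yields a barrier of 54.7 kcal/mol in electronic energy above the separated molecules at B3LYP/def2-SVP//B3LYP-D3(BJ)/def2-SVP in the gas phase. The second brings a new functional name and a new basis set name, and it gives a barrier of 51.4 kcal/mol in electronic energy above the separated molecules at M06-2X/def2-TZVP//B3LYP-D3(BJ)/def2-SVP in the gas phase. The third, on that same basis set, comes out at a barrier of 49.8 kcal/mol in electronic energy above the separated molecules at ωB97M-V/def2-TZVP//B3LYP-D3(BJ)/def2-SVP in the gas phase.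

What does each change of level amount to, measured against the level of the geometry? Going from B3LYP-D3(BJ)/def2-SVP to B3LYP/def2-SVP//B3LYP-D3(BJ)/def2-SVP, in electronic energy in the gas phase, raises the barrier, counted from the separated molecules, by 6.0 kcal/mol. Next, going from B3LYP-D3(BJ)/def2-SVP to M06-2X/def2-TZVP//B3LYP-D3(BJ)/def2-SVP, in electronic energy in the gas phase, raises the barrier, counted from the separated molecules, by 2.6 kcal/mol.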